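`COC(=O)[C:6](=[CH2:9])/[CH:2]=[CH:3]/COC/[CH:8]=[CH:7]/Cl`

The bonds to be made, C9-C7 and C3-C8, and those to be given up in part, C9-C6, C2-C3 and C7-C8, all stand in one reaction: `COC(=O)[C:6](=[CH2:9])/[CH:2]=[CH:3]/COC/[CH:8]=[CH:7]/Cl>>COC(=O)[C:6]1=[CH:2][C@H:3]2COC[C@H:8]2[C@H:7](Cl)[CH2:9]1`. C9-C7 and C3-C8 form. Nothing breaks outright as drawn: C9-C6, C2-C3 and C7-C8 each drop to a single bond, and C6-C2 rises to a double bond.

The left side is one open chain, and it supplies both the diene and the dienophile. The diene is the four-carbon unit C9, C6, C2 and C3, with its two double bonds joined through C6-C2. C9 is a bare methylene end, and C6 bears the methyl ester group. Two methylene groups and the ether oxygen between them link C3 to C8. C8 and C7 form the dienophile, and C7 bears the chlorine. Both C2-C3 and C7-C8 are drawn trans.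

The ends of the diene are C9 and C3, and the ends of the dienophile are C7 and C8. The tether links C3 to C8, so C3-C8 closes a five-membered ring that holds the ether oxygen. C9-C7 closes a six-membered carbon ring through C6, C2, C3 and C8. The two rings share C3-C8 in the drawn product, which has stereocentres at C3, C8 and C7. In that product, C7 stands between C8 and the methylene carbon C9, and the ring double bond runs from C6 to C2. What remains open is the height of the barrier to this one step.

No structure was relaxed in a solvent: each number there rests on single points at the gas-phase geometries and is set against the gas phase; energies are electronic, at B3LYP-D3(BJ)/def2-SVP, the barrier counted from the minimum at the reactant end of the path; 0.5 kcal/mol or less counts as about the same. For this ring closure the calculation finds a barrier of 19.3 kcal/mol in the gas phase. For acetonitrile, the conductor-like model lowers the barrier by 0.7 kcal/mol; SMD lowers it by 0.9 kcal/mol. For toluene, the conductor-like model lowers the barrier by 0.4 kcal/mol; SMD lowers it by 0.4 kcal/mol: both count as about the same as in the gas phase. The chlorine stays on C7 and the ester group stays on C6 in this step. In the conductor-like model the barrier comes out about the same in acetonitrile and in toluene: 0.3 kcal/mol apart. By charge is meant the IAO charge. The labelled atoms are the carbons C2, C3, C6, C7, C8 and C9 as drawn, at which C9-C7 and C3-C8 form, C6-C2 rises to a double bond, and C9-C6, C2-C3 and C7-C8 drop to single bonds. The labelled atoms bear about as much charge, whatever its sign, at the transition state as at the reactant end of the path. In every 100 steps computed alike whose labelled atoms bear about as much charge, signs aside, at the transition state, acetonitrile in the conductor-like model lowers the barrier in 47, raises it in 18 and leaves it about the same in 35: this step belongs to the 47 with the lower barrier; in SMD acetonitrile lowers this step's barrier.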